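The ring in which the bonds change holds six atoms, and the 4-cyanophenyl member lets them be read directly: `Br[C:2]([CH:4]=[CH2:6])=[CH2:3].N#Cc1ccc(C[CH:5]=[O:7])cc1>>N#Cc1ccc(C[C@H:5]2[CH2:3][C:2](Br)=[CH:4][CH2:6][O:7]2)cc1`. C3, C2, C4 and C6 belong to the diene `[CH2:6]=[CH:4][C:2](=[CH2:3])Br`, while C5 and O7 are the carbon and the oxygen of the aldehyde group in `N#Cc1ccc(C[CH:5]=[O:7])cc1`. Two bonds form, C3-C5 and C6-O7, and these two close the ring. As drawn, C5-O7, C3-C2 and C4-C6 each drop to a single bond, and C2-C4 rises to a double bond. The product `N#Cc1ccc(C[C@H:5]2[CH2:3][C:2](Br)=[CH:4][CH2:6][O:7]2)cc1` has a ring of five carbons and one oxygen, with the bromine still on C2. Every member of the series passes through this same change of bonds, on atoms with the same labels.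

What, then, differs from member to member? The diene is the same throughout, and the aldehyde is what varies. In each aldehyde C5 is bonded to a methylene carbon, and the varied group sits on that methylene, outside the ring of six atoms. Three members hold a benzene ring there: the 4-cyanophenyl, the 3-(trifluoromethyl)phenyl and the 4-(trifluoromethyl)phenyl member. The two trifluoromethyl members carry that group at different places on the benzene ring, as `O=CCc1cccc(C(F)(F)F)c1` and `O=CCc1ccc(C(F)(F)F)cc1` show. In the other three, an atom other than carbon is bonded directly to the methylene. That atom is oxygen in the methoxycarbonyloxy member `COC(=O)OCC=O`, where it bears a carbonyl group, and oxygen again in the ethoxy member `CCOCC=O`, where it bears an ethyl group. It is fluorine in the fluoro member `O=CCF`.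

How high is the barrier to closing this ring, and where do these two groups of three stand? Here the level is ωB97M-V/def2-TZVP//B3LYP-D3(BJ)/def2-SVP in the gas phase, energies are told in electronic energy and a barrier is measured from the separated molecules, save where something else is named. In rising order of the barrier in electronic energy above the separated molecules at ωB97M-V/def2-TZVP//B3LYP-D3(BJ)/def2-SVP in the gas phase: the 4-(trifluoromethyl)phenyl member, 23.0 kcal/mol, and the fluoro member, 23.0 kcal/mol, and the 4-cyanophenyl member, 23.1 kcal/mol, and the 3-(trifluoromethyl)phenyl member, 23.2 kcal/mol, and the methoxycarbonyloxy member, 23.7 kcal/mol, and the ethoxy member, 23.9 kcal/mol, about the same. The calculation spreads the six over a range of 0.9 kcal/mol between the lowest and the highest value of the barrier in electronic energy above the separated molecules at ωB97M-V/def2-TZVP//B3LYP-D3(BJ)/def2-SVP in the gas phase in the series. For the barriers taken from the geometry optimisations themselves, the spread is a range of 1.1 kcal/mol between the lowest and the highest value of the barrier in electronic energy above the separated molecules at B3LYP-D3(BJ)/def2-SVP in the gas phase in the series.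

Does the reaction energy change from member to member along with the barrier? Closing the ring comes to a reaction energy of -30.4 kcal/mol in electronic energy between the separate, relaxed molecules of the two sides at ωB97M-V/def2-TZVP//B3LYP-D3(BJ)/def2-SVP in the gas phase for the 4-cyanophenyl member, and beside it stands a reaction energy of -30.2 kcal/mol in electronic energy between the separate, relaxed molecules of the two sides at ωB97M-V/def2-TZVP//B3LYP-D3(BJ)/def2-SVP in the gas phase for the 3-(trifluoromethyl)phenyl member. The calculation then has a reaction energy of -29.7 kcal/mol in electronic energy between the separate, relaxed molecules of the two sides at ωB97M-V/def2-TZVP//B3LYP-D3(BJ)/def2-SVP in the gas phase for the methoxycarbonyloxy member, together with a reaction energy of -31.0 kcal/mol in electronic energy between the separate, relaxed molecules of the two sides at ωB97M-V/def2-TZVP//B3LYP-D3(BJ)/def2-SVP in the gas phase for the fluoro member. The remaining two members stand at a reaction energy of -30.4 kcal/mol in electronic energy between the separate, relaxed molecules of the two sides at ωB97M-V/def2-TZVP//B3LYP-D3(BJ)/def2-SVP in the gas phase for the 4-(trifluoromethyl)phenyl member and a reaction energy of -29.9 kcal/mol in electronic energy between the separate, relaxed molecules of the two sides at ωB97M-V/def2-TZVP//B3LYP-D3(BJ)/def2-SVP in the gas phase for the ethoxy member.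

The next thing to look at is the transition state itself, and the two bonds that close the ring. By bond order is meant the Wiberg bond order in the IAO basis, at B3LYP-D3(BJ)/def2-SVP. How far has each new bond come at that point? The calculation answers bond by bond: C3-C5 has made 49% of its change in bond order at the transition state of the 4-cyanophenyl member, and C6-O7 has made 33% of its change in bond order. At the transition state of the 4-cyanophenyl member, C6-O7 is less advanced than C3-C5. Among the remaining benzene-ring aldehydes, C3-C5 has made 48% of its change in bond order at the transition state of the 3-(trifluoromethyl)phenyl member, and C6-O7 has made 34% of its change in bond order. Alongside it, C3-C5 has made 48% of its change in bond order at the transition state of the 4-(trifluoromethyl)phenyl member, and C6-O7 has made 34% of its change in bond order. With the carbonyl group on the oxygen, C3-C5 has made 50% of its change in bond order at the transition state of the methoxycarbonyloxy member, and C6-O7 has made 34% of its change in bond order. With the ethyl group on the oxygen, C3-C5 has made 47% of its change in bond order at the transition state of the ethoxy member, and C6-O7 has made 34% of its change in bond order. With fluorine on the methylene, C3-C5 has made 47% of its change in bond order at the transition state of the fluoro member, and C6-O7 has made 32% of its change in bond order.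

How evenly do the two new bonds change in each member? For the two members with a benzene ring that open this list, the calculation assigns a synchronicity of 0.81 at the transition state of the 4-cyanophenyl member and a synchronicity of 0.82 at the transition state of the 3-(trifluoromethyl)phenyl member. Among the aldehydes with a heteroatom on the methylene, it assigns a synchronicity of 0.82 at the transition state of the methoxycarbonyloxy member and a synchronicity of 0.81 at the transition state of the fluoro member. The remaining pair shows a synchronicity of 0.82 at the transition state of the 4-(trifluoromethyl)phenyl member and a synchronicity of 0.84 at the transition state of the ethoxy member.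

Where on the way from the separated molecules to the ring does each transition state stand? Among the first pair, the transition state of the 4-cyanophenyl member is central, and the transition state of the 3-(trifluoromethyl)phenyl member is central. For the second pair, the transition state of the methoxycarbonyloxy member is central, and the transition state of the fluoro member is early. For the third pair, the transition state of the 4-(trifluoromethyl)phenyl member is central, and the transition state of the ethoxy member is central.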